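`[CH:3]#[N+:8][O-:1].CO[C:5]1=[CH:6]C(=O)CCC1`

Both reactions start from the same ring, `CO[C:5]1=[CH:6]C(=O)CCC1`, and in both a chain of three atoms, C3, N8 and O1, adds across its carbon-carbon double bond. C5 is the ring carbon that carries the methoxy group, and C6 is the ring carbon next to the carbonyl. Two bonds form, C3-C5 and O1-C6, C3-N8 drops from a triple to a double bond, and C5-C6 drops to a single bond. The new ring holds C3, N8, O1, C6 and C5, five atoms in all. Only one thing differs: the group on C3, a hydrogen atom in `[CH:3]#[N+:8][O-:1]` and a bromine atom in `[O-][N+]#CBr`. That group sits directly on an atom that gains a bond.

What has to be known? Does this one group alter the barrier at all, and by how much? Does it touch the bond at its own carbon, the bond at the other end of the chain, or both?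

The energy comes first. Barriers are counted from the separated molecules; unless something else is named they are given in electronic energy, in the gas phase, at ωB97M-V/def2-TZVP//B3LYP-D3(BJ)/def2-SVP. In the calculation, from the hydrogen member to the bromo member the barrier in electronic energy above the separated molecules at ωB97M-V/def2-TZVP//B3LYP-D3(BJ)/def2-SVP in the gas phase goes down by 4.1 kcal/mol, from 23.8 kcal/mol to 19.7 kcal/mol.

A barrier alone leaves the structure of the saddle point open, and a sceptic wants to inspect each one bond by bond. The group stands on C3. The bond to ask about next is C3-C5. Here the optimised structures answer: C3-C5 at the transition state of the hydrogen member, 2.04 Å, is shorter than that bond at the transition state of the bromo member, 2.16 Å. What happens at the other end of the chain, where O1 meets C6? At that end, O1-C6 at the transition state of the hydrogen member, 2.34 Å, is longer than that bond at the transition state of the bromo member, 2.28 Å.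

Distances are one measure of a transition state, and a second measure comes next. The bond orders are of Wiberg's kind, in the IAO basis, at B3LYP-D3(BJ)/def2-SVP. How far have the two new bonds come, taken as a pair? In the calculation, the mean share of their change in bond order that the two forming bonds have made at the transition state of the hydrogen member, 34%, and that at the transition state of the bromo member, 31%, are about the same. Within the hydrogen member, which of them has come further? C3-C5 is further along than O1-C6 at the transition state of the hydrogen member. How evenly do the two bonds change in each member? The synchronicity at the transition state of the bromo member, 0.85, is larger than that at the transition state of the hydrogen member, 0.75. And where on the path do the two saddle points stand? The transition state is early in both members.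

The end point of the step still has to be checked. Computed for the two products, the reaction energy in electronic energy between the separate, relaxed molecules of the two sides at ωB97M-V/def2-TZVP//B3LYP-D3(BJ)/def2-SVP in the gas phase for the hydrogen member, -32.6 kcal/mol, is higher than that for the bromo member, -42.4 kcal/mol.

Which of the two forming distances at the transition state goes with the barrier in this pair?

In this pair the lower barrier in electronic energy above the separated molecules at ωB97M-V/def2-TZVP//B3LYP-D3(BJ)/def2-SVP in the gas phase goes with the shorter O1-C6 distance at the transition state.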